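Look at the reaction as drawn: `[cH:5]1[cH:10][cH:8][n:7][n:4][cH:2]1.C[Se][CH:1]=[CH2:9]>>C[Se][C@H:1]1[C@H:2]2[CH:5]=[CH:10][C@H:8]([N:7]=[N:4]2)[CH2:9]1`. The methylseleno group sits on C1, and C9 is the bare methylene end of the same double bond. In the ring, C2 sits next to N4, C8 sits next to N7, and the two nitrogens are bonded to each other. Which bonds must form? C2-C1 and C8-C9 form, C1-C9 drops from a double to a single bond, and the product has N7-N4 and C5-C10 drawn as double bonds.

As drawn, from left to right, this step is a Diels-Alder reaction of an azine with an alkene or allene.

What would you expect from these structures? The forecaster reasoned that two adjacent ring nitrogens leave the ring wanting an electron-rich partner. It thought the selenium lone pairs should lower the barrier. It judged selenium a softer donor than an alkoxy or amino group. The forecaster argued that losing the ring's stabilisation would cost a good deal. It expected the barrier to come from the balance of these effects. The forecaster reasoned that trading two pi bonds for two sigma bonds should release energy. It reasoned that the lost ring stabilisation and the azo-bridged bicycle would largely offset this. It expected a product slightly below the separated molecules.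

So how high is the climb? First the convention: unless something else is named, an energy here is an electronic energy at ωB97M-V/def2-TZVP on geometries from B3LYP-D3(BJ)/def2-SVP in the gas phase and a barrier is counted from the separated molecules. The calculation gives a barrier that comes to 26.2 kcal/mol above the separated molecules, in electronic energy at ωB97M-V/def2-TZVP//B3LYP-D3(BJ)/def2-SVP in the gas phase. The blind forecast of 26.0 kcal/mol for the barrier in electronic energy above the separated molecules at ωB97M-V/def2-TZVP//B3LYP-D3(BJ)/def2-SVP in the gas phase proved 0.2 kcal/mol too low, which counts as a hit.

Now walk through the kinds of energy. Zero-point energy brings you to a barrier that comes to 27.5 kcal/mol above the separated molecules, in electronic energy with zero-point energy at ωB97M-V/def2-TZVP//B3LYP-D3(BJ)/def2-SVP in the gas phase. Enthalpy gives a barrier that comes to 26.9 kcal/mol above the separated molecules, in enthalpy at ωB97M-V/def2-TZVP//B3LYP-D3(BJ)/def2-SVP in the gas phase. The free-energy values begin with a barrier that comes to 40.0 kcal/mol above the separated molecules, in free energy (harmonic, 1 atm) at ωB97M-V/def2-TZVP//B3LYP-D3(BJ)/def2-SVP in the gas phase. Treating the low modes differently, you have a barrier that comes to 40.5 kcal/mol above the separated molecules, in free energy (low modes after Grimme, 1 atm) at ωB97M-V/def2-TZVP//B3LYP-D3(BJ)/def2-SVP in the gas phase.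

What is a standard state? For a dissolved species, it is the reference concentration at which its free energy is counted. Taking that reference, you arrive at a barrier that comes to 38.1 kcal/mol above the separated molecules, in free energy (harmonic, 1 M) at ωB97M-V/def2-TZVP//B3LYP-D3(BJ)/def2-SVP in the gas phase. The same reference with the other low-mode treatment yields a barrier that comes to 38.6 kcal/mol above the separated molecules, in free energy (low modes after Grimme, 1 M) at ωB97M-V/def2-TZVP//B3LYP-D3(BJ)/def2-SVP in the gas phase.

What about other levels? Level after level on the same structures (the saddle point and the minima on both sides, from B3LYP-D3(BJ)/def2-SVP), the barrier in electronic energy above the separated molecules in the gas phase reads 23.2 kcal/mol at B3LYP-D3(BJ)/def2-SVP, 21.8 kcal/mol at PBE0-D3(BJ)/def2-TZVP, 26.0 kcal/mol at ωB97X-D/def2-SVP, 29.0 kcal/mol at ωB97X-D/def2-TZVP and 26.2 kcal/mol at ωB97M-V/def2-TZVP. Set against the geometry's own level, going from B3LYP-D3(BJ)/def2-SVP to PBE0-D3(BJ)/def2-TZVP//B3LYP-D3(BJ)/def2-SVP, in electronic energy in the gas phase, lowers the barrier, counted from the separated molecules, by 1.4 kcal/mol. Likewise, going from B3LYP-D3(BJ)/def2-SVP to ωB97X-D/def2-SVP//B3LYP-D3(BJ)/def2-SVP, in electronic energy in the gas phase, raises the barrier, counted from the separated molecules, by 2.8 kcal/mol. Finally, going from B3LYP-D3(BJ)/def2-SVP to ωB97X-D/def2-TZVP//B3LYP-D3(BJ)/def2-SVP, in electronic energy in the gas phase, raises the barrier, counted from the separated molecules, by 5.8 kcal/mol.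

And a continuum solvent? For acetonitrile, at B3LYP-D3(BJ)/def2-SVP, in electronic energy, a conductor-like polarizable continuum model of acetonitrile in place of the gas phase raises the barrier, counted from the separated molecules, by 1.4 kcal/mol. With its second model, at B3LYP-D3(BJ)/def2-SVP, in electronic energy, the SMD (solvation model based on density) continuum model of acetonitrile in place of the gas phase moves the barrier, counted from the separated molecules, by 0.8 kcal/mol: the two values count as about the same. For toluene, at B3LYP-D3(BJ)/def2-SVP, in electronic energy, a conductor-like polarizable continuum model of toluene in place of the gas phase moves the barrier, counted from the separated molecules, by 0.7 kcal/mol: the two values count as about the same. Its second model completes the set: at B3LYP-D3(BJ)/def2-SVP, in electronic energy, the SMD (solvation model based on density) continuum model of toluene in place of the gas phase moves the barrier, counted from the separated molecules, by 0.6 kcal/mol: the two values count as about the same.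

Where does the step lead? The path delivers a -7.8 kcal/mol reaction energy between the minima at the two ends of the path, in electronic energy at ωB97M-V/def2-TZVP//B3LYP-D3(BJ)/def2-SVP in the gas phase. The geometry's own level gives a -1.1 kcal/mol reaction energy between the minima at the two ends of the path, in electronic energy at B3LYP-D3(BJ)/def2-SVP in the gas phase. You also get a -12.2 kcal/mol reaction energy between the separate, relaxed molecules of the two sides, in electronic energy at ωB97M-V/def2-TZVP//B3LYP-D3(BJ)/def2-SVP in the gas phase. The blind forecast of -6.0 kcal/mol for the reaction energy in electronic energy between the separate, relaxed molecules of the two sides at ωB97M-V/def2-TZVP//B3LYP-D3(BJ)/def2-SVP in the gas phase proved 6.2 kcal/mol too high.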